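The question: follow the step `COC[C:9]1=[CH:8][CH2:7][N:2]=[N:6][C@@H:1]1c1ccccc1>>COC/[C:9]([CH:8]=[CH2:7])=[CH:1]/c1ccccc1.[N:2]#[N:6]` along its path and state how high its barrier is.

Read from the drawing, C1 carries the phenyl group and is bonded to N6 and C9. C7 is a plain methylene bonded to N2 and C8. C9 carries the methoxymethyl group and shares the ring double bond with C8, and N2 is doubly bonded to N6. The reactant is a six-membered ring. C7-N2 breaks and C1-N6 breaks, so N2 and N6 leave as dinitrogen. C8-C9 drops to a single bond, while C7-C8 rises to a double bond, C9-C1 rises to a double bond and N2-N6 rises to a triple bond. The open chain that remains is a diene carrying the phenyl group at C1 and the methoxymethyl group at C9.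

The step drawn here, read from left to right, is a retro-Diels-Alder loss of dinitrogen from a 3,6-dihydropyridazine to a diene.

From these structures the forecaster reasoned that the electrons would shift in a cycle. It concluded that one transition state should carry the step with no intermediate between. The forecaster thought that the phenyl group on C1 would take up charge or unpaired character as C1-N6 stretched. C7 would have no such help, so C1-N6 should change before C7-N2. The forecaster argued that the driving force was very large, so the transition state should come early. It expected a moderate barrier above the reactant.

Unless something else is named, an energy here is an electronic energy at B3LYP-D3(BJ)/def2-SVP in the gas phase, and a barrier is counted from the minimum at the reactant end of the path. Charges are IAO charges and bond orders are Wiberg bond orders in the IAO basis.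

For C7-N2 and C1-N6, at 2% of the stretch of the path in which the bonds change the electronic energy at B3LYP-D3(BJ)/def2-SVP in the gas phase is 2.9 kcal/mol above the minimum at the reactant end of the path, with C7-N2 at 1.53 Å (bond order 0.92), C1-N6 at 1.62 Å (0.83).

Where does the transition state lie? The transition state comes at 30% of the stretch of the path in which the bonds change. The calculation gives a 9.2 kcal/mol barrier in electronic energy above the minimum at the reactant end of the path at B3LYP-D3(BJ)/def2-SVP in the gas phase. Beside it stands a 13.3 kcal/mol barrier in electronic energy above the minimum at the reactant end of the path at ωB97M-V/def2-TZVP//B3LYP-D3(BJ)/def2-SVP in the gas phase. On the height: the blind forecast of 27.0 kcal/mol for the barrier in electronic energy above the minimum at the reactant end of the path at B3LYP-D3(BJ)/def2-SVP in the gas phase came out 17.8 kcal/mol too high. The blind forecast that the transition state would be early holds: judged by how far the bond changes have come, the transition state is early.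

In what order do C1-N6 and C7-N2 change? The forecast that C1-N6 would change before C7-N2 along the path has the numbers leaning its way: the lengths and bond orders early in the path put C1-N6 ahead, though not by enough on every measure for a firm call. As to the form of the path, the forecast that the path would run in one stage holds: along the path the bonds change in one stage.

Again for C7-N2 and C1-N6, at 97% of the stretch of the path in which the bonds change the electronic energy at B3LYP-D3(BJ)/def2-SVP in the gas phase is 17.8 kcal/mol below the minimum at the reactant end of the path, with C7-N2 at 2.50 Å (bond order 0.06), C1-N6 at 2.52 Å (0.05).

The point at 97% of that stretch is not the path's end: its energy stands 13.7 kcal/mol above the minimum at the product end of the path. The step has a reaction energy in electronic energy between the minima at the two ends of the path at B3LYP-D3(BJ)/def2-SVP in the gas phase that comes to -31.5 kcal/mol.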